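`CSc1ccc([N:5]=[N+:7]=[N-:4])cc1.CO[C:9]#[CH:1]`

Follow the reaction of an aryl azide with a methoxy alkyne along its computed path, and state where the transition state lies, how high it stands and how the new bonds form.

Two bonds have to be made, N5-C1 and N4-C9, and none has to be broken in the reaction as drawn: `CSc1ccc([N:5]=[N+:7]=[N-:4])cc1.CO[C:9]#[CH:1]>>CO[c:9]1[n:4][n:7][n:5](-c2ccc(SC)cc2)[cH:1]1`. The step drawn here, read from left to right, is a 1,3-dipolar cycloaddition of an azide to an alkyne.

The azide `CSc1ccc([N:5]=[N+:7]=[N-:4])cc1` has the chain N5, N7, N4, with the benzene ring on N5, a formal positive charge on N7 and a formal negative charge on N4. Para to the azide the benzene ring carries a methylthio group, which stands outside the labelled atoms. The alkyne `CO[C:9]#[CH:1]` has C9 bearing the methoxy group and C1 bearing the hydrogen, with a triple bond C1-C9. So N5 joins the carbon with the hydrogen, and N4 joins the carbon with the methoxy group. C1 keeps its hydrogen and C9 keeps its methoxy group. The product `CO[c:9]1[cH:1][n:5](-c2ccc(SC)cc2)[n:7][n:4]1` holds a five-membered ring of three nitrogens and two carbons, with the aryl group and the methoxy group as its substituents. N7 takes no new partner and stays between N5 and N4 in the ring. C1-C9 and N7-N4 both stand in that ring.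

Energies and bond orders come next. What follows is electronic energy at B3LYP-D3(BJ)/def2-SVP in the gas phase wherever nothing else is named, with each barrier counted from the complex of the two partners. By bond order is meant the Wiberg bond order in the IAO basis.

The pairs to watch are N5 with C1 and N4 with C9. 1% into the stretch of the path in which the bonds change, the electronic energy at B3LYP-D3(BJ)/def2-SVP in the gas phase stands at 14.4 kcal/mol above the complex of the two partners; N5-C1 is 2.46 Å long (bond order 0.07), N4-C9 is 2.60 Å long (0.06).

Where does the transition state lie? The transition state comes at 27% of the stretch of the path in which the bonds change.

How high does it stand? The calculation gives a barrier of 20.6 kcal/mol in electronic energy above the complex of the two partners at B3LYP-D3(BJ)/def2-SVP in the gas phase. Beside it stands a barrier of 25.7 kcal/mol in electronic energy above the complex of the two partners at ωB97M-V/def2-TZVP//B3LYP-D3(BJ)/def2-SVP in the gas phase.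

How far have the two forming bonds come at that point? The two forming bonds have made 21% of their change in bond order at the transition state, on average: by that measure (under 40% early, over 60% late) it is early; where it lies on the way, in per cent of the stretch, is another measure.

Do N5-C1 and N4-C9 change together or one after the other? Along the path N5-C1 and N4-C9 change together. Along the path the bonds change in one stage.

At what point of the stretch is each of them half changed? N5-C1 is half changed at 53% of the stretch of the path in which the bonds change, and N4-C9 is half changed at 54% of that stretch.

The pair N5 and C1 and the pair N4 and C9 come up once more beyond the transition state. 76% into the stretch of the path in which the bonds change, the electronic energy at B3LYP-D3(BJ)/def2-SVP in the gas phase stands at 25.4 kcal/mol below the complex of the two partners; N5-C1 is 1.70 Å long (bond order 0.91), N4-C9 is 1.64 Å long (0.96). The point at 76% of that stretch is not the path's end: its energy stands 48.9 kcal/mol above the minimum at the product end of the path. The step as a whole carries a -74.3 kcal/mol reaction energy in electronic energy between the minima at the two ends of the path at B3LYP-D3(BJ)/def2-SVP in the gas phase.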